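The methoxymethyl member is drawn as `C1CC1[NH2+:6][BH3-:9].COC[N:8]=[CH2:7]>>C1CC1[NH:6][BH2:9].COC[NH:8][CH3:7]`, and the isopropyl member as `C1CC1[NH2+:6][BH3-:9].CC(C)[N:8]=[CH2:7]>>C1CC1[NH:6][BH2:9].CC(C)[NH:8][CH3:7]`. The pair shown is made of two reactions of a single class: from left to right as drawn, a transfer of two hydrogens from an amine borane to an imine each time.

The single change between the two reactions is the group on N8: the methoxymethyl member carries a methoxymethyl group there, the isopropyl member an isopropyl group. On the left-hand side of each reaction stand two molecules. In the amine borane, N6 bears a cyclopropyl ring, H6 and a formal positive charge, while B9 bears H9 and a formal negative charge. In the imine, C7 and N8 share a double bond. On the right-hand side stand two neutral molecules: one holds N6 and B9, the other N8 and C7. H6-N8 and H9-C7 form. H6-N6 and B9-H9 break. C7-N8 drops to a single bond. On the right-hand side, N8 is an amine nitrogen and C7 a methyl carbon. The changed group is bonded to N8 through a carbon atom on both sides, so it stands on an atom whose bonds change. N8 separates the group from C7. On both sides the group stands in a separate molecule from N6 and B9.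

Which member has the lower, that is the more negative, reaction energy is said only for differences above 1.0 kcal/mol; either member's reaction energy is a difference between the separate, relaxed molecules of the two sides: right-hand side less left-hand side; the level B3LYP-D3(BJ)/def2-SVP and the gas phase are common to the four reaction energies; structures are not part of the comparison: reactants and products are those of B3LYP-D3(BJ)/def2-SVP, and so are the harmonic frequencies; free energy is meant at 298.15 K, with each molecule as an ideal gas at 1 atm. The reaction energies in electronic energy are -32.1 kcal/mol (the methoxymethyl member) and -29.7 kcal/mol (the isopropyl member); the methoxymethyl member's reaction energy is the lower of the two, by 2.4 kcal/mol. Taken in free energy, the reaction energy is -30.7 kcal/mol in the methoxymethyl member's case and -28.1 kcal/mol in the isopropyl member's; the difference comes to 2.6 kcal/mol, and the lower value belongs to the methoxymethyl member. On paper, the isopropyl member's reaction forwards and the methoxymethyl member's backwards add up to an exchange, whose energy is the isopropyl member's reaction energy less the methoxymethyl member's. The methoxymethyl member's reaction energy shifts by +1.4 kcal/mol between electronic energy and free energy; the isopropyl member's shifts by +1.6 kcal/mol; the difference between the two changes by 0.2 kcal/mol, from +2.4 kcal/mol to +2.6 kcal/mol. For 151 pairs from 125 reactions of the class, one reaction energy shifts by 2.0 kcal/mol and a pair's difference by 0.4 kcal/mol (median sizes); in eight pairs out of ten the difference changes by 0.8 kcal/mol at most; a lower member is named in electronic energy in 95 pairs; in free energy that member stays lower in 83, gives way in none, and the call is too close in 12; this pair was itself counted. If the pair is a new one of this class, carry the difference in electronic energy over unchanged; eight times out of ten the difference in free energy lies within 0.8 kcal/mol of that; of the 95 ranked pairs the ranking survives in 83; single reaction energies are shifted at least twice as much, 2.0 kcal/mol against 0.4 kcal/mol in the median; agreement between the two settings is counted; the accuracy of the harmonic treatment is a separate matter. This pair: a change of 0.2 kcal/mol in the difference, within the 0.8 kcal/mol that covers eight pairs in ten; in electronic energy as in free energy, the lower reaction energy belongs to the methoxymethyl member.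

How often such an estimate holds was counted on some computed cases of the class; for further cases it may hold less often.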